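Student: What happens to this selenium compound, bond by bond, and how high is the barrier of the step?

Tutor: Take the reaction as drawn and read off what sits at its reacting atoms: `C[Se@@:7](=[O:2])[CH2:6][CH2:3]c1ccc(OC(F)(F)F)cc1>>C[Se:7][OH:2].FC(F)(F)Oc1ccc([CH:3]=[CH2:6])cc1`. As drawn, from left to right, this step is a selenoxide syn elimination.

Start at the selenium of the reactant, `C[Se@@:7](=[O:2])[CH2:6][CH2:3]c1ccc(OC(F)(F)F)cc1`. Se7 carries three groups: a methyl group, O2 by a double bond, and the methylene carbon C6. The drawing also specifies the configuration at Se7. C6 is joined to a second methylene carbon, C3. One of the two hydrogens on C3 is named H3, and C3 also bears the aromatic ring. That ring is a six-membered benzene ring, with a trifluoromethoxy group on the carbon opposite the one joined to C3.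

Now trace the reacting atoms as a chain. It runs from H3 through C3, C6 and Se7 to O2, and the two ends of this chain are the atoms that become bonded. Which bonds change along it? Two bonds break, H3-C3 and C6-Se7. One bond forms, H3-O2. In the same step, C3-C6 rises to a double bond and Se7-O2 drops to a single bond. The methyl group on Se7, the aromatic ring and the trifluoromethoxy group appear unchanged on the product side.

The one molecule of the reactant becomes two. In `C[Se:7][OH:2]`, Se7 bears the methyl group and O2, and O2 now bears the former H3. The drawing of this product specifies no configuration at Se7. In `[CH2:6]=[CH:3]c1ccc(OC(F)(F)F)cc1`, the new feature is the double bond between C3 and C6: C3 bears the aromatic ring and one hydrogen, and C6 is a terminal methylene end.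

Both barriers count from the reactant at its lowest located minimum, at B3LYP-D3(BJ)/def2-SVP, with geometries and harmonic frequencies of that level, as an ideal gas at 298.15 K and 1 atm; in this class one molecule passes through the saddle point. Added here are the changes in zero-point energy and thermal enthalpy and the entropy term, which is minus the temperature times the change in entropy. A correction of -3.9 kcal/mol leads from 18.3 kcal/mol in electronic energy to 14.4 kcal/mol in free energy. By itself the entropy term is -0.1 kcal/mol: on one molecule's way to the saddle point, translation and nearly all rotation stay as they were. Over 69 counted reactions of the class: a median of -3.6 kcal/mol, -4.3 kcal/mol to -3.0 kcal/mol for four in five; here it lies inside that range. Taking 3.6 kcal/mol off the electronic barrier of each of these reactions gave the one in free energy to within 0.7 kcal/mol in at least four cases in five: the margin to keep. For this reaction the median correction gives 14.7 kcal/mol, the computed barrier 14.4 kcal/mol: a gap of 0.3 kcal/mol, inside the margin.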